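The forecaster thought of an ene-type transfer on seeing `C[C:1](/[N:6]=[CH:4]/N)=[CH2:9].C=[CH:5]C>>C=[C:5](C)[CH:4](N)[N:6]=[C:1](C)[CH3:9]`. Partner A is `C=[CH:5]C`, which bears H5 and C5, and partner B is `[CH2:9]=[C:1](C)/[N:6]=[CH:4]/N`, which bears C1, C4, N6 and C9. The drawing shows H5 on C5, the internal alkene carbon of partner A. C9-H5 and C4-C5 form, C5-H5 breaks, C4-N6 drops to a single bond, C1-N6 rises to a double bond and C9-C1 drops to a single bond. The reacting atoms H5, C5, C4, N6, C1 and C9 make up a ring of six.

The forecaster reasoned that a hydrogen on this carbon would be a vinylic one, held by a strong bond. It reasoned that breaking that bond would build no allyl-type delocalised fragment to pay for the cleavage. Partner A should be a poor source of hydrogen for that reason. The forecaster expected a barrier above that of a normal ene reaction with an allylic hydrogen. The forecaster thought that partner B would help somewhat. The amino group on C4 should add a mild driving force, and so should the change of a carbon-carbon double bond into an imine, which the forecaster mistook for a conjugated one, though the saturated C4 isolates it from the remaining alkene. The methyl group on C1 should steady the developing imine. The forecaster judged that the overall gain would be modest. A hard hydrogen and a modest gain should put the transition state near the middle of the path. The forecaster pictured the hydrogen partway between C5 and C9. The forecaster expected C4-C5 to be still long at that point.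

Now the geometry, starting with the hydrogen on its way to carbon. The calculation has C9-H5 measuring 1.10 Å at the product end of the path and C9-H5 measuring 1.41 Å at the transition state. The forecast of 1.40 Å for C9-H5 was 0.01 Å too short, which counts as a hit. The bond that the hydrogen leaves shows C5-H5 measuring 1.10 Å at the reactant end of the path and C5-H5 measuring 1.34 Å at the transition state. The new carbon-carbon bond shows C4-C5 measuring 1.53 Å at the product end of the path and C4-C5 measuring 2.09 Å at the transition state. The forecast of 2.15 Å for C4-C5 was 0.06 Å too long, which counts as a hit.

Bond orders come next, and by bond order is meant the Wiberg bond order in the IAO basis, by charge the IAO charge, at B3LYP-D3(BJ)/def2-SVP. The optimised saddle point has C9-H5 with a bond order of 0.43 at the transition state, C4-C5 with a bond order of 0.41 and C5-H5 with a bond order of 0.48. The chain of partner B has C4-N6 with a bond order of 1.30, C1-N6 with a bond order of 1.50 and C9-C1 with a bond order of 1.31. Along the path the bonds change in one stage, and the three forming and breaking bonds have made 46% of their change in bond order on average at the transition state. The blind forecast that the transition state would be central holds: the transition state is central.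

A look at the charges gives a charge of 0.13 e on H5 at the reactant end of the path and a charge of 0.16 e on H5 at the transition state. The receiving carbon has a charge of -0.38 e on C9 at the reactant end of the path and a charge of -0.41 e on C9 at the transition state. On the orbitals, the gap from the HOMO of partner A to the LUMO of partner B at B3LYP-D3(BJ)/def2-SVP, 7.2 eV, is larger than the gap from the HOMO of partner B to the LUMO of partner A at B3LYP-D3(BJ)/def2-SVP, 6.1 eV.

Now the energy. What follows is electronic energy at ωB97M-V/def2-TZVP on geometries from B3LYP-D3(BJ)/def2-SVP in the gas phase wherever nothing else is named, with each barrier counted from the complex of the two partners. Bending the two molecules into this shape has a cost, and the electronic distortion energy of partner A at B3LYP-D3(BJ)/def2-SVP in the gas phase, 28.8 kcal/mol, is smaller than that of partner B, 37.2 kcal/mol. Next comes an electronic interaction energy of -27.0 kcal/mol between the two distorted partners at the transition state at B3LYP-D3(BJ)/def2-SVP in the gas phase. The whole step shows a reaction energy in electronic energy between the minima at the two ends of the path at ωB97M-V/def2-TZVP//B3LYP-D3(BJ)/def2-SVP in the gas phase that comes to -11.1 kcal/mol. The first figure for the climb is a 39.1 kcal/mol barrier in electronic energy above the separated molecules at B3LYP-D3(BJ)/def2-SVP in the gas phase. The final figure is a 49.7 kcal/mol barrier in electronic energy above the complex of the two partners at ωB97M-V/def2-TZVP//B3LYP-D3(BJ)/def2-SVP in the gas phase. The blind forecast of 42.0 kcal/mol for the barrier in electronic energy above the complex of the two partners at ωB97M-V/def2-TZVP//B3LYP-D3(BJ)/def2-SVP in the gas phase was 7.7 kcal/mol too low.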